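Which bonds have to be made and broken, named by their atom labels, in the step `C[c:11]1[n:3][n:4][cH:7][n:5][n:10]1.COB(OC)[CH:1]=[CH2:8]>>COB(OC)[C@@H:1]1[C@@H:7]2[N:4]=[N:3][C@@:11](C)([N:10]=[N:5]2)[CH2:8]1`?

The step drawn here, read from left to right, is a Diels-Alder reaction of an azine with an alkene.

The two bonds to be made are C11-C8 and C7-C1. No atom leaves its partner, and no bond between two atoms is gone on the product side. On the left stand two molecules. The azine is a tetrazine: a six-membered ring of four nitrogens and two carbons, running C11, N3, N4, C7, N5, N10. The alkene has C1 and C8 joined by a double bond. On the right stands one bicyclic molecule, in which C7 and C11 are the bridgeheads, joined by three bridges of two atoms each: N4 and N3, N5 and N10, C1 and C8. C8-C1 drops to a single bond. C11-N10, C11-N3, N5-C7 and N4-C7 each drop to a single bond. N10-N5 and N3-N4 each rise to a double bond. At the reacting atoms, C11 carries a methyl group and C7 a hydrogen. C1 carries a hydrogen and a boron atom, which in turn bears two methoxy groups. C8 is a methylene end in the alkene and a ring methylene in the product.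

The energies are electronic, in the gas phase; both levels are run on one set of geometries, from B3LYP-D3(BJ)/def2-SVP; each reaction energy is taken between the separate, relaxed molecules of the two sides.

From B3LYP/def2-SVP to B3LYP-D3(BJ)/def2-SVP this step's reaction energy goes from -13.3 kcal/mol to -22.8 kcal/mol: a shift of -9.5 kcal/mol.

In this class, with 586 steps counted, the same change of level shifts the reaction energy by -10.4 kcal/mol in the median, by -12.3 kcal/mol to -8.6 kcal/mol in eight of ten; this step, one of those counted, lies inside that span.

With a further step of this class in hand, the class's rule gives its reaction energy at B3LYP-D3(BJ)/def2-SVP as the one at B3LYP/def2-SVP less 10.4 kcal/mol, give or take 1.9 kcal/mol, that span's farthest reach from its median; such a margin covers the move from one level to the other and says nothing of the error left at the second.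

On this step: -13.3 kcal/mol less 10.4 kcal/mol gives -23.7 kcal/mol; at B3LYP-D3(BJ)/def2-SVP the calculation gives -22.8 kcal/mol; 0.9 kcal/mol apart, inside the margin.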